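Which bonds change in `C/[N:8]=[N+:5](\C)[N-:6]C(=O)C(F)(F)F.C1C[CH:7]=[CH:9]O1>>C[N:8]1[N:5](C)[N:6](C(=O)C(F)(F)F)[C@H:7]2CCO[C@@H:9]12`, and what margin does the saddle point of this step give for a further step of its class?

N8-C9 and N6-C7 have to be made, N8-N5 drops to a single bond, C9-C7 drops to a single bond, and the drawing shows no bond that breaks.

The step drawn here, read from left to right, is a 1,3-dipolar cycloaddition of an azimine to an alkene.

The azimine `C/[N:8]=[N+:5](\C)[N-:6]C(=O)C(F)(F)F` is an open chain of three nitrogens, N8, N5 and N6. N8 carries a methyl group and is joined by a double bond to N5. N5, the middle atom, carries the second methyl group and the formal positive charge. N6 carries the formal negative charge and the trifluoroacetyl group, bound through its carbonyl carbon. The alkene `C1C[CH:7]=[CH:9]O1` is a five-membered ring of four carbons and one oxygen, and its double bond joins C7 and C9. C9 carries one hydrogen and is bound to the ring oxygen; C7 carries one hydrogen and is bound to a ring methylene group. The transition state has the exo shape. The product `C[N:8]1[N:5](C)[N:6](C(=O)C(F)(F)F)[C@H:7]2CCO[C@@H:9]12` holds a new five-membered ring of N8, N5, N6, C7 and C9, and this ring shares C9-C7 with the oxygen ring. C9 now bears N8, the ring oxygen and its hydrogen; C7 bears N6, the methylene group and its hydrogen. N5 and N6 carry no formal charge.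

Both barriers count from the separated molecules, at B3LYP-D3(BJ)/def2-SVP, with geometries and harmonic frequencies of that level, as ideal gases at 298.15 K and 1 atm each; in this class two molecules meet at the saddle point. To the electronic barrier are added the changes in zero-point energy and thermal enthalpy and the entropy term, which is minus the temperature times the change in entropy. +16.4 kcal/mol: that is the correction of this step, whose barrier is 2.2 kcal/mol in electronic energy and 18.6 kcal/mol in free energy. By itself the entropy term is +15.7 kcal/mol: two molecules that moved freely are one unit at the saddle point, and that motion is now vibration. In the 198 steps counted for this class the median correction is +15.4 kcal/mol, four in five from +14.1 kcal/mol to +16.4 kcal/mol; this step's correction lies at the upper end of that range. For a further step of the class: its electronic barrier plus 15.4 kcal/mol, margin 1.3 kcal/mol: enough in at least four of five counted steps. Tried on this step: 2.2 kcal/mol and 15.4 kcal/mol add up to 17.6 kcal/mol; the calculation gives 18.6 kcal/mol: 1.0 kcal/mol off, inside the margin. This step's electronic barrier is better taken from ωB97M-V/def2-TZVP, which on the same geometries gives 11.7 kcal/mol.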